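When a methyl carbon trades its bond to nitrogen for one to oxygen, how far does the barrier shift between two kinds of calculation?

Begin with the groups on the reacting atoms in the drawn step, `[H]/N=C(/N)[N+:1](C)([O-:7])[CH3:2]>>[H]/N=C(/N)[N:1](C)[O:7][CH3:2]`. The class of this step gathers steps that start from one molecule, drawn from a public data set and recomputed alike, in each of which, as here, a carbon-oxygen bond forms and a carbon-nitrogen bond breaks. In the steps of one class the same bonds change and the same ones share an atom; the members have at most 10 non-hydrogen atoms.

The reactant is a neutral molecule with two opposite formal charges on neighbouring atoms. N1 carries the positive charge and four bonds: one to O7, one to the methyl carbon C2, one to a second methyl group and one to a central carbon. O7 carries the negative charge and has N1 as its sole neighbour. C2 has its three other bonds to hydrogen. The central carbon bonded to N1 also bears an amino group and a double bond to an imine nitrogen that carries a hydrogen. In the same step the C2-O7 bond forms and the C2-N1 bond breaks. New in the product is a methoxy group, with C2 on O7. O7 now bears both C2 and N1, both O7 and N1 are neutral, and N1 has three bonds.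

Both barriers are electronic energies in the gas phase, counted from the minimum at the reactant end of the path, on geometries from B3LYP-D3(BJ)/def2-SVP. At M06-2X/def2-TZVP this step's barrier is 60.9 kcal/mol, at ωB97M-V/def2-TZVP 58.3 kcal/mol: a move by -2.6 kcal/mol. Over 145 steps of the class, computed alike, that change has a median of -2.1 kcal/mol; its middle eight tenths run from -3.2 kcal/mol to +0.1 kcal/mol: this step lies inside that span. A median move of -2.1 kcal/mol is less than the scatter around it: the allowance counts for more than the median; for a next step computed alike expect the barrier at ωB97M-V/def2-TZVP within 2.2 kcal/mol of its barrier at M06-2X/def2-TZVP plus the class's median: it held in eight of ten or more of these steps. Left as it stands, this step's 60.9 kcal/mol at M06-2X/def2-TZVP lies 2.6 kcal/mol from its barrier at ωB97M-V/def2-TZVP; with the median added the sum reads 58.8 kcal/mol and misses by 0.5 kcal/mol: within the allowance. The 145 steps counted include this step.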